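`C=CC[N+:7](=[CH2:1])[O-:5].C1CC1[CH:8]=[CH2:2]>>C=CC[N:7]1[CH2:1][CH2:2][C@@H:8](C2CC2)[O:5]1`

`C=CC[N+:7](=[CH2:1])[O-:5].CNC(=O)[CH:8]=[CH2:2]>>C=CC[N:7]1[CH2:1][CH2:2][C@H:8](C(=O)NC)[O:5]1`

The two reactions drawn here belong to one class: read from left to right, each is a 1,3-dipolar cycloaddition of a nitrone to an alkene.

In the cyclopropyl member and the methylcarbamoyl member alike, the nitrone is the same molecule: N7 carries an allyl group, a double bond to the methylene carbon C1 and a single bond to O5, with a formal positive charge on N7 and a formal negative charge on O5. The alkene in each member has a terminal methylene carbon, C2, double-bonded to C8, and C8 carries one hydrogen and the group that varies. In each reaction C1-C2 forms and O5-C8 forms; no bond breaks as drawn. C1-N7 drops to a single bond, C2-C8 drops to a single bond, and the products carry no formal charges. The allyl group stands outside the reacting atoms and keeps its double bond. The one changed group sits directly on C8, an atom that takes on a new bond. In the cyclopropyl member it is a three-membered carbon ring joined to C8 through one ring carbon. In the methylcarbamoyl member it is joined to C8 through its carbonyl carbon, and its nitrogen bears a hydrogen and a methyl group. Each product is a saturated ring of five atoms, N7, C1, C2, C8 and O5 in that sequence, with the allyl group on N7 and the changed group on C8.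

The barriers are told in electronic energy, in the gas phase; the two barriers have one kind of zero: the separated molecules; gaps of 1.0 kcal/mol or less are left uncalled; each structure is the one optimised at B3LYP-D3(BJ)/def2-SVP, whatever the level of its energy.

The cyclopropyl member comes to a barrier of 13.7 kcal/mol at M06-2X/def2-TZVP, the methylcarbamoyl member to one of 7.1 kcal/mol; between the two lies a gap of 6.6 kcal/mol, the methylcarbamoyl member being the lower.

At ωB97M-V/def2-TZVP the barrier is 12.8 kcal/mol for the cyclopropyl member and 6.3 kcal/mol for the methylcarbamoyl member; the methylcarbamoyl member's is the lower by 6.5 kcal/mol.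

Going from M06-2X/def2-TZVP to ωB97M-V/def2-TZVP, the barrier of the cyclopropyl member moves by -0.9 kcal/mol, that of the methylcarbamoyl member by -0.8 kcal/mol; taken as the methylcarbamoyl member's barrier less the cyclopropyl member's, the gap is -6.6 kcal/mol at M06-2X/def2-TZVP and -6.5 kcal/mol at ωB97M-V/def2-TZVP, a move of 0.1 kcal/mol.

For the 268 pairs counted in this class, which 330 reactions make up, the median size of a barrier's move is 0.7 kcal/mol, that of a gap's move 0.2 kcal/mol; 0.5 kcal/mol or less holds for eight of ten gaps; of the 170 pairs whose gap is called at M06-2X/def2-TZVP, the order is kept at ωB97M-V/def2-TZVP by 159, turned round by none and too close to call for 11; the count holds this pair too.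

If a further pair of this class is in question, the gap at M06-2X/def2-TZVP carries over to ωB97M-V/def2-TZVP as it is, within 0.5 kcal/mol in eight cases of ten; a single barrier is another matter: its median move, 0.7 kcal/mol, is at least twice the gap's, 0.2 kcal/mol; the 0.5 kcal/mol comes from the spread of the gaps' moves and holds nothing of the error of either level.

This pair's own move of the gap, 0.1 kcal/mol, lies within the 0.5 kcal/mol of eight in ten; and the order stands: the lower barrier is the methylcarbamoyl member's at M06-2X/def2-TZVP and at ωB97M-V/def2-TZVP.

How often such an estimate holds was counted on some computed cases of the class; for further cases it may hold less often.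

The members are compared by their endo transition states, and the exo ones are left out.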